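`COC(OC)[C@H:5]1[CH:1]=[C:6](OC)[C:9]1=O`

A dimethoxymethyl group sits on C5 and a methoxy group on C6 in the step `COC(OC)[C@H:5]1[CH:1]=[C:6](OC)[C:9]1=O>>COC(OC)/[CH:5]=[CH:1]/[C:6](OC)=[C:9]=O`. The step drawn here, read from left to right, is an electrocyclic ring opening of a cyclobutenone to a vinylketene.

The reactant contains a four-membered carbocycle whose atoms, in ring sequence, are C5, C1, C6 and C9. C9 is the ketone carbon: it is doubly bonded to its oxygen and singly bonded to both C5 and C6. C5 is the one saturated ring atom. It carries a hydrogen and the dimethoxymethyl group, whose own carbon bears two methoxy groups and a hydrogen, and it is drawn as a stereocentre of defined configuration. C1 bears a hydrogen and no other substituent, and it shares the ring double bond with C6. C6 lies between C1 and C9 and is attached to its methoxy group through oxygen. The methoxy group therefore stands on one end of the ring double bond, next to the ketone carbon, while the dimethoxymethyl group stands on the ring atom at the other side of that carbon.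

C9-C5 breaks and the ring opens, and no bond forms between atoms that were unbonded in the reactant. C1-C5 rises to a double bond, C6-C1 drops to a single bond, and C9-C6 rises to a double bond. The product is an open chain with a new double bond between C5 and C1, drawn trans, and a new ketene unit in which C6 retains its methoxy group and C9 is doubly bonded to both C6 and oxygen. C5 now bears its hydrogen and the dimethoxymethyl group and is no longer a stereocentre.

Gas phase, electronic energies, barriers from the reactant at its lowest located minimum; the geometries come from B3LYP-D3(BJ)/def2-SVP. -0.6 kcal/mol: by so much this step's barrier moves from B3LYP/def2-SVP, 29.9 kcal/mol, to B3LYP-D3(BJ)/def2-SVP, 29.3 kcal/mol. The 578 steps of its class computed alike show -0.5 kcal/mol in the median for that change, eight of ten between -1.3 kcal/mol and +0.1 kcal/mol: this step lies inside that span. The class's median move, -0.5 kcal/mol, is small: what counts on a next step of this class computed alike is the allowance: the barrier at B3LYP/def2-SVP with the median added came within 0.8 kcal/mol of the barrier at B3LYP-D3(BJ)/def2-SVP in eight of ten or more of these steps. For this step the sum is 29.4 kcal/mol and the barrier at B3LYP-D3(BJ)/def2-SVP 29.3 kcal/mol: 0.1 kcal/mol apart, within the allowance.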